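`CC(C)(C)[C@@H:2]1[C:4](=O)[CH:6]=[C:7]1Cl`

The question is what exchanging the tert-butyl group on C2 for a trimethylsilyl group does to the barrier of this ring opening. The two reactants are `CC(C)(C)[C@@H:2]1[C:4](=O)[CH:6]=[C:7]1Cl` and `C[Si](C)(C)[C@@H:2]1[C:4](=O)[CH:6]=[C:7]1Cl`, and each has a four-membered ring. C2 carries the varied group and a hydrogen. It is bonded to the carbonyl carbon C4 and to C7, which bears the chlorine. C6 stands between C4 and C7 and is double-bonded to C7. In the opening C4-C2 breaks, so the varied group sits directly on an atom that loses a bond. C4-C6 and C7-C2 each rise to a double bond, and C6-C7 drops to a single bond. The open products are `CC(C)(C)/C=C(/Cl)C=C=O` and `C[Si](C)(C)/C=C(/Cl)C=C=O`.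

The forecaster reasoned that C2 would turn electron-poor as C4-C2 broke and the carbonyl pulled density toward oxygen. It argued, mistakenly, that the carbon-silicon bond would be a strong donor into the orbital developing on C2; such donation needs the silicon on an adjacent carbon, not on C2 itself. Acceptor orbitals on silicon should also interact with the breaking bond. The forecaster thought that the branches of the tert-butyl group would press on the ring and the chlorine. The long carbon-silicon bond should spare C2 that pressure. The forecaster judged that the electronic effects would be closed to the tert-butyl group. It expected the trimethylsilyl member to have the lower barrier and it guessed a size for the gap.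

The level is ωB97M-V/def2-TZVP//B3LYP-D3(BJ)/def2-SVP in the gas phase and the energies are given in electronic energy, unless something else is named; a barrier is counted from the reactant at its lowest located minimum. On the direction of the effect, the blind forecast that the trimethylsilyl member would have the lower barrier holds: the barrier in electronic energy above the reactant at its lowest located minimum at ωB97M-V/def2-TZVP//B3LYP-D3(BJ)/def2-SVP in the gas phase for the tert-butyl member, 31.6 kcal/mol, is higher than that for the trimethylsilyl member, 22.8 kcal/mol. The blind forecast of 3.0 kcal/mol for the gap by which the trimethylsilyl member would lie below the other, both barriers taken in electronic energy above the reactant at its lowest located minimum at ωB97M-V/def2-TZVP//B3LYP-D3(BJ)/def2-SVP in the gas phase, came out 5.8 kcal/mol too small. From one member to the other, the barrier in electronic energy above the reactant at its lowest located minimum at ωB97M-V/def2-TZVP//B3LYP-D3(BJ)/def2-SVP in the gas phase of the trimethylsilyl member lies 8.8 kcal/mol below that of the tert-butyl member.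

At each transition state, the bond to ask about is the one at the changed atom. C4-C2 at the transition state of the tert-butyl member, 2.17 Å, and that bond at the transition state of the trimethylsilyl member, 2.15 Å, are about the same.

How far along the path does each transition state stand? The bond orders are of Wiberg's kind, in the IAO basis, at B3LYP-D3(BJ)/def2-SVP. The transition state of the tert-butyl member is late, and the transition state of the trimethylsilyl member is central.

The remaining question is where the step ends. The reaction energy in electronic energy between the separate, relaxed molecules of the two sides at ωB97M-V/def2-TZVP//B3LYP-D3(BJ)/def2-SVP in the gas phase for the trimethylsilyl member, -0.9 kcal/mol, is lower than that for the tert-butyl member, 3.2 kcal/mol.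

Last comes the level of the geometries, where the barrier in electronic energy above the reactant at its lowest located minimum at B3LYP-D3(BJ)/def2-SVP in the gas phase for the trimethylsilyl member, 20.4 kcal/mol, is lower than that for the tert-butyl member, 28.5 kcal/mol.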